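How far apart do the two barrier figures of this step lie, and what margin do I keep on a further step of its class?

Begin with the groups at the reacting atoms of the drawing: `C/[CH:9]=[N+:1](/C)[O-:8].C/[N:2]=[CH:7]/CC(F)F>>C[C@@H:9]1[N:1](C)[O:8][C@H:7](CC(F)F)[N:2]1C`. As drawn, from left to right, this step is a 1,3-dipolar cycloaddition of a nitrone to an imine.

The reacting atoms of the nitrone are C9, N1 and O8, bonded in that sequence. C9 bears a methyl group and a hydrogen, and it is double-bonded to N1. N1 bears a methyl group and the formal positive charge. O8 is bonded to N1 alone and bears the formal negative charge. The reacting atoms of the imine are N2 and C7, joined by a double bond. N2 bears a methyl group. C7 bears a hydrogen and a methylene group joined to a carbon with two fluorines.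

Two bonds form: C9-N2 links the carbon of the nitrone to the nitrogen of the imine, and O8-C7 links the oxygen of the nitrone to the carbon of the imine. C9-N1 drops to a single bond, and N2-C7 drops to a single bond. In the product a saturated ring runs through C9, N1, O8, C7 and N2, it carries no formal charges, and C9 and C7 are stereocentres as drawn.

B3LYP-D3(BJ)/def2-SVP for energies, geometries and harmonic frequencies alike, ideal gases at 298.15 K and 1 atm each; in this class two molecules meet at the saddle point, and barriers count from the separated molecules. A Gibbs free energy of activation adds to the electronic barrier the changes in zero-point energy, thermal enthalpy and, times minus the temperature, entropy. The electronic barrier of this step, 6.2 kcal/mol, becomes 22.6 kcal/mol in free energy: the correction amounts to +16.4 kcal/mol. By itself the entropy term is +15.3 kcal/mol: two molecules that moved freely are one unit at the saddle point, and that motion is now vibration. 64 steps of the class are counted: their median correction is +15.0 kcal/mol, and four of five run from +14.4 kcal/mol to +15.8 kcal/mol; this step's correction lies over that range. With 15.0 kcal/mol added, the electronic barrier met the barrier in free energy within 0.8 kcal/mol in at least four of five counted steps; the same serves for a further step of the class. Tried on this step: 6.2 kcal/mol and 15.0 kcal/mol add up to 21.2 kcal/mol; the calculation gives 22.6 kcal/mol: 1.4 kcal/mol off, outside the margin.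

How often such an estimate holds was counted on some computed cases of the class; for further cases it may hold less often.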